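The bonds to make and break, by their labels, are read from `N#Cc1cccc([C@@H:5]2[CH:7]=[CH:9][O:2]2)c1>>N#Cc1cccc(/[CH:5]=[CH:7]/[CH:9]=[O:2])c1`: O2-C5 breaks, and the remaining changes lie on the atoms C5, C7, C9 and O2. As drawn, from left to right, this step is a four-electron ring opening of a 2H-oxete.

The reactant is a four-membered ring of O2, C5, C7 and C9, with a single bond between O2 and C5. C5 is the saturated ring carbon: it bears one hydrogen and an aryl ring, and it is the one stereocentre of the molecule, drawn as a single configuration. The aryl ring is a benzene ring with a cyano group meta to C5. C7 and C9 each bear one hydrogen and share the double bond of the four-membered ring. C9 also holds O2, so O2 starts as a ring oxygen between two carbons, C9 and C5.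

Four bonds change in this step. O2-C5 breaks, O2-C9 rises to a double bond, C7-C5 rises to a double bond, and C9-C7 drops to a single bond. Counted in electron pairs, the pair of O2-C5 ends up between O2 and C9, and the second pair of C9-C7 ends up between C7 and C5. The cyano group and the benzene ring have no changing bond.

The product is an open-chain aldehyde. C9 is now the aldehyde carbon, bearing one hydrogen and the carbonyl oxygen O2, and C5 bears one hydrogen and the aryl ring, with the aryl ring and C9 trans across the new double bond as drawn. The four-membered ring and the stereocentre are gone.

Geometries from B3LYP-D3(BJ)/def2-SVP; on them electronic energies in the gas phase, barriers from the reactant at its lowest located minimum. 24.7 kcal/mol at M06-2X/def2-TZVP, 22.1 kcal/mol at ωB97M-V/def2-TZVP: this step's barrier moves by -2.6 kcal/mol between the two. The class's own record, 206 steps computed alike: a median move of -2.7 kcal/mol, eight of ten from -3.1 kcal/mol to -2.3 kcal/mol: this step lies inside that span. For a next step of this class computed alike: add the class's median to the barrier at M06-2X/def2-TZVP and allow for 0.4 kcal/mol: in eight of ten or more of these steps the sum lay that near the barrier at ωB97M-V/def2-TZVP. On this step itself 24.7 kcal/mol with the median added gives 22.0 kcal/mol, 0.1 kcal/mol from the 22.1 kcal/mol at ωB97M-V/def2-TZVP: within that allowance; taken as it is, the barrier at M06-2X/def2-TZVP misses that at ωB97M-V/def2-TZVP by 2.6 kcal/mol; this step is one of the 206 steps counted.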